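How can one saddle point have several barriers, and which number do I quote for this step?

Let us begin with the drawing, before any energy: `N#CC/[N:9]=[CH:2]/[C:4](C(F)(F)F)=[N+:5]=[N-:7]>>N#CC[n:9]1[cH:2][c:4](C(F)(F)F)[n:5][n:7]1`. Look at the atoms around the reacting ends. N7 is the end nitrogen of the diazo unit and has the formal negative charge, and N5 next to it has the formal positive charge. N5 sits on C4, and C4 also bears the trifluoromethyl group. C4 is joined to C2, which carries one hydrogen and a double bond to the imine nitrogen N9. N9 in turn holds a methylene group that ends in the cyano group. So the chain runs from N9 through C2, C4 and N5 to N7, and joining its two ends closes a ring. The one new bond is N9-N7. The product holds a five-membered ring of three nitrogens and two carbons.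

The step drawn here, read from left to right, is a ring closure of an alpha-diazoimine to a 1,2,3-triazole.

Two things are open. How high is the climb to the saddle point of this closure? And how much does that height depend on the method used for the energy on one fixed geometry?

A barrier is a number with a convention attached, and so the convention comes ahead of the number. Unless something else is named, barriers are counted from the reactant at its lowest located minimum and given in electronic energy, in the gas phase, at ωB97M-V/def2-TZVP//B3LYP-D3(BJ)/def2-SVP. The calculation gives this closure a barrier that comes to 9.9 kcal/mol in electronic energy above the reactant at its lowest located minimum at ωB97M-V/def2-TZVP//B3LYP-D3(BJ)/def2-SVP in the gas phase. That is one number you can quote. The same saddle point carries others, and each one needs its label.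

Now hold the geometries still and vary the level of theory. Level after level on the same structures (the saddle point and the minima on both sides, from B3LYP-D3(BJ)/def2-SVP), the barrier in electronic energy above the reactant at its lowest located minimum in the gas phase reads 7.7 kcal/mol at B3LYP-D3(BJ)/def2-SVP, 11.0 kcal/mol at M06-2X/6-31G(d), 8.8 kcal/mol at PBE0-D3(BJ)/def2-TZVP, 10.5 kcal/mol at ωB97X-D/def2-TZVP and 9.9 kcal/mol at ωB97M-V/def2-TZVP. You can also quote the entries as shifts against the level that produced the geometry. In the first comparison, going from B3LYP-D3(BJ)/def2-SVP to M06-2X/6-31G(d)//B3LYP-D3(BJ)/def2-SVP, in electronic energy in the gas phase, raises the barrier, counted from the reactant at its lowest located minimum, by 3.3 kcal/mol. In the second, going from B3LYP-D3(BJ)/def2-SVP to PBE0-D3(BJ)/def2-TZVP//B3LYP-D3(BJ)/def2-SVP, in electronic energy in the gas phase, raises the barrier, counted from the reactant at its lowest located minimum, by 1.1 kcal/mol. In the third, going from B3LYP-D3(BJ)/def2-SVP to ωB97X-D/def2-TZVP//B3LYP-D3(BJ)/def2-SVP, in electronic energy in the gas phase, raises the barrier, counted from the reactant at its lowest located minimum, by 2.8 kcal/mol.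

Finally, where does the step lead? The ring closure shows a reaction energy that comes to -18.1 kcal/mol in electronic energy between the minima at the two ends of the path at B3LYP-D3(BJ)/def2-SVP in the gas phase. The ring closure shows a reaction energy that comes to -21.5 kcal/mol in electronic energy between the minima at the two ends of the path at ωB97M-V/def2-TZVP//B3LYP-D3(BJ)/def2-SVP in the gas phase.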